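What can be said about this barrier before anything is computed for this molecule? The place to start is the drawing, and after that the reactions that change their bonds in the same way.

What does the drawing hold? The reactant is `C=[C:3]([CH:6]=[C:9](C)C)[NH:1]N`. N1 carries one hydrogen and a second nitrogen, and it is bonded to C3. C3 also holds a methylene end and is bonded to C6. C6 is drawn with a double bond to C9, and C9 bears two methyl groups. The product is `C=[C:3]1[CH-:6][C:9](C)(C)[N@@H+:1]1N`.

Which bonds must change? N1-C9 forms, and with it a ring of four atoms closes in the product: N1, C3, C6 and C9. In the drawn product N1 bears a positive formal charge and C6 a negative one. C9-C6 drops to a single bond. At the saddle point the reacting atoms form a ring of four atoms.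

With which reactions can this one be compared?

The class is defined by the bonds that form and change their bond order (N1-C9 forms, and C9-C6 and C3-C6 change their computed bond order, though C3-C6 is drawn as a single bond in both reactant and product), by one reactant molecule and by the RGD1 data set, computed anew at B3LYP-D3(BJ)/def2-SVP; nothing else is shared by rule. The numbers of the class are counted over 33 of the reactions of this class from the RGD1 data set that we have computed anew, drawn by lot, each with a path of our own that joins its two ends.

How long is the forming bond where these reactions pass their saddle points? Among them the count yields a median N1-C9 length of 1.84 Å at the transition states of the class. The spread around it is marked by a 10th-percentile N1-C9 length of 1.74 Å and a 90th-percentile N1-C9 length of 1.94 Å.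

What does that say for the present molecule, and what length does its own saddle point have? As for the length, the class card's estimate of 1.84 Å for N1-C9 at the transition state, made without this reaction, came out 0.01 Å too short. The optimised structure has N1-C9 measuring 1.85 Å at the transition state. On the position along the path, the saddle point is late.

Now the energies, and a convention is needed for them: unless something else is named, an energy here is an electronic energy at ωB97M-V/def2-TZVP on geometries from B3LYP-D3(BJ)/def2-SVP in the gas phase, and a barrier is counted from the minimum at the reactant end of the path.

How high do the barriers of the comparison set lie? The anchor is a median barrier of the class of 62.9 kcal/mol in electronic energy above the minimum at the reactant end of the path. Toward the upper end stands a 90th-percentile barrier of the class of 87.7 kcal/mol.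

What follows for this reaction when it is kept out of the count? For the height, the class card's estimate of 64.0 kcal/mol for the barrier in electronic energy above the minimum at the reactant end of the path at ωB97M-V/def2-TZVP//B3LYP-D3(BJ)/def2-SVP in the gas phase, made without this reaction, came out 1.6 kcal/mol too high.

How reliable is such a number over the whole set? The test yields a mean absolute error of 12.5 kcal/mol for the card's own estimate of the barrier in electronic energy (the median of the other members), each member left out in turn. Counted another way, for 9% of the members the left-out estimate lies within two kcal/mol of the calculated barrier.

What does the calculation on this molecule itself find for the ring closure? The product end of the path lies at a reaction energy of 52.8 kcal/mol in electronic energy between the minima at the two ends of the path at ωB97M-V/def2-TZVP//B3LYP-D3(BJ)/def2-SVP in the gas phase. The climb from `C=C(C=C(C)C)NN` to the saddle point comes out as a 62.4 kcal/mol barrier in electronic energy above the minimum at the reactant end of the path at ωB97M-V/def2-TZVP//B3LYP-D3(BJ)/def2-SVP in the gas phase.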